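Which bonds have to be made and broken between the labelled carbons in `N#CC/[CH:6]=[CH:9]/[CH:2]=[CH:7]\[CH:8]=[CH2:5]>>N#CC[C@@H:6]1[CH2:5][CH:8]=[CH:7][CH:2]=[CH:9]1`?

As drawn, from left to right, this step is a 6 pi electrocyclic ring closure.

Start by reading the open chain from one end to the other. C5 is a methylene end, bearing two hydrogens, and it is double-bonded to C8. C6 is the opposite end of the run of six carbons, bearing one hydrogen and a cyanomethyl group, and it is double-bonded to C9. The third double bond lies in the middle, between C7 and C2, and the single bonds C8-C7 and C2-C9 separate it from the other two. Across C7-C2 the reactant is drawn with C8 and C9 cis. Across C9-C6 it is drawn with C2 and the cyanomethyl group trans.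

One bond has to be made: C5-C6 forms and joins the two ends of the run. Nothing has to be broken outright, as no atom leaves and each bond of the chain survives in some order. The remaining changes are changes of order. C5-C8 drops to a single bond, C7-C2 drops to a single bond, and C9-C6 drops to a single bond. C8-C7 rises to a double bond, and C2-C9 rises to a double bond. C8, C7, C2 and C9 each keep one hydrogen, and the cyano group stays where it is, one methylene away from C6.

What is new in the product is a six-membered carbocycle with two double bonds in it. C5 is now a ring methylene, and C6 is a saturated ring carbon and a stereocentre, bearing its hydrogen and the cyanomethyl group.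

On geometries from B3LYP-D3(BJ)/def2-SVP throughout: electronic energies in the gas phase, with barriers from the reactant at its lowest located minimum. This step's barrier reads 29.0 kcal/mol at B3LYP-D3(BJ)/def2-SVP and 31.3 kcal/mol at ωB97M-V/def2-TZVP, a move by +2.3 kcal/mol. Eight of ten of the 171 steps of its class computed alike show a move between +1.0 kcal/mol and +3.1 kcal/mol, with a median of +1.8 kcal/mol: this step lies inside that span. The barrier at B3LYP-D3(BJ)/def2-SVP with the class's median added came within 1.3 kcal/mol of the barrier at ωB97M-V/def2-TZVP in eight of ten or more of these steps: allow for as much on a next step of the class. For this step too the sum came within the allowance: 30.8 kcal/mol, 0.5 kcal/mol from its barrier at ωB97M-V/def2-TZVP.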